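The question is which bonds change in the step `O(c1c(/C=N/c2ccc3c(c2)[nH]c([nH]3)=O)c(cc[c:7]1)Br)C[CH:3]=[CH2:4]>>[CH2:4][C@@H:3]1COc2c(c(cc[c:7]12)Br)/C=N/c1cc2c(cc1)[nH]c(=O)[nH]2`, and how high its barrier is.

C3-C7 has to form, and as drawn no bond breaks; C4-C3, the double bond of the allyl group, becomes a single bond. In kind, the step is a closure of a five-membered ring by an aryl radical at an allyl group.

Which groups stand at the reacting atoms? C7 is a carbon of the aryl ring, drawn with an open valence and with no hydrogen. Its neighbour in the ring bears the oxygen that holds the allyl group. That oxygen carries a methylene group, and this methylene is bonded to C3. C4 is the terminal methylene carbon of the allyl group. In the product C4 stands outside the new ring and carries the unpaired electron. The bromine atom and the imine group sit on other carbons of the aryl ring.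

How long is the forming bond at the saddle point, and how far has C4-C3 changed there? The double bond gives the reference, C4-C3 measuring 1.32 Å at the path's start. The calculation then shows C3-C7 at 2.33 Å at the saddle, alongside C4-C3 measuring 1.34 Å in the transition structure. Next comes C3-C7 measuring 1.52 Å at the path's end, alongside C4-C3 measuring 1.48 Å at the path's end.

How much energy does this closure cost, and where does the step finish? Here counting starts at the starting minimum, with gas-phase electronic energy. The neural network potential OrbMol v2 provided both energies and geometries. The closure faces a barrier of 2.1 kcal/mol. For the whole step the computation returns a -35.4 kcal/mol reaction energy, between the two end minima. One starting conformer lies behind the barrier. The potential aims to copy ωB97M-V with def2-TZVPD.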